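Which bonds have to be made and broken, and between which labelled atoms, in the step `CC(=O)[C:5]#[N+:4][O-:6].C[Se][CH:1]=[CH2:7]>>C[Se][C@H:1]1[O:6][N:4]=[C:5](C(C)=O)[CH2:7]1`?

As drawn, from left to right, this step is a 1,3-dipolar cycloaddition of a nitrile oxide to an alkene.

Two bonds have to be made: C5-C7 forms between the carbon of the nitrile oxide and the methylene end of the alkene, and O6-C1 forms between the oxygen of the nitrile oxide and the alkene carbon that bears selenium. None has to be broken outright. In the nitrile oxide, C5 is triply bonded to N4 and also bears an acetyl group through its carbonyl carbon. N4 carries the formal positive charge, and O6, bonded to N4, carries the formal negative charge. The partner is methyl vinyl selenide, in which C1 bears one hydrogen and the methylselanyl group, while C7 bears two hydrogens. C7-C1 drops to a single bond. C5-N4, drawn triple in the nitrile oxide, is drawn double in the product. The product is a five-membered ring of C1, O6, N4, C5 and C7 with no formal charges, and its C1 is a stereocentre drawn in one configuration.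

The barriers told here are electronic energies, all at B3LYP-D3(BJ)/def2-SVP; barriers are heights above the separated molecules; no structure was relaxed in a solvent model: each such model acts on the gas-phase geometries as they are. From the gas phase to a conductor-like polarizable continuum model of toluene this step's barrier goes from 3.1 kcal/mol to 4.1 kcal/mol; that makes a shift of +1.0 kcal/mol. In the class as counted, 1,540 steps, the shift of the barrier has +0.9 kcal/mol as its median and +0.5 kcal/mol to +1.5 kcal/mol as the span of eight in ten; this step is one of the counted; it lies within that span. If a further step of this class is in question, the barrier in the conductor-like model of toluene is estimated as the one in the gas phase plus 0.9 kcal/mol; that estimate has a margin of 0.6 kcal/mol, the farthest that the span runs from its median; no error of a continuum model is in that margin, only the spread of the shift; at 0.6 kcal/mol the margin is over half of the median's 0.9 kcal/mol: the rule says which way the barrier shifts rather than how far. This step's barrier by the rule is 3.1 kcal/mol plus 0.9 kcal/mol, which is 4.0 kcal/mol, beside 4.1 kcal/mol computed in the conductor-like model of toluene, so that 0.1 kcal/mol lies between the two, inside the margin; the barrier in the gas phase, left as it is, lies 1.0 kcal/mol from the value computed in the conductor-like model of toluene.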